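The trifluoromethyl member: `FC(F)(F)[C:1]([CH:9]=[C:8]=[O:5])=[O:4].COC(OC)[C:10](C)=[O:3]>>COC(OC)[C@:10]1(C)[O:4][C:1](C(F)(F)F)=[CH:9][C:8](=[O:5])[O:3]1`

The methyl member: `C[C:1](=[O:4])[CH:9]=[C:8]=[O:5].COC(OC)[C:10](C)=[O:3]>>COC(OC)[C@:10]1(C)[O:4][C:1](C)=[CH:9][C:8](=[O:5])[O:3]1`

One class holds both reactions shown: taken from left to right as drawn, either one is a [4+2] cycloaddition of an alpha-oxoketene with a carbonyl compound to a 1,3-dioxin-4-one.

The ketone on the left-hand side is the same in the trifluoromethyl member and the methyl member: its carbonyl carbon C10 carries a methyl group and a dimethoxymethyl group, and its carbonyl oxygen is O3. The second molecule on the left-hand side of each member is an alpha-oxoketene, in which the ketene unit of C9, C8 and O5 is joined through C9 to the carbonyl carbon C1, whose oxygen is O4. The right-hand side of each member holds a single molecule with a six-membered ring of O4, C1, C9, C8, O3 and C10. Two bonds are new, O4-C10 and C8-O3, and they close this ring, so C10 now carries both ring oxygens. No bond between two labelled atoms is gone altogether; three double bonds of the left-hand side are single on the right-hand side, namely C10-O3, O4-C1 and C9-C8. C1-C9 rises to a double bond. The one group that is changed is the substituent on C1: a trifluoromethyl group in the trifluoromethyl member, a methyl group in the methyl member. On the left-hand side it sits directly on C1, an atom whose bonds change, as the carbonyl substituent of the alpha-oxoketene. On the right-hand side it sits on the same atom, now the ring carbon bonded to O4 and C9, and thus next to O4, an end of the new bond O4-C10.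

The four reaction energies are electronic energies, computed for the gas phase; two reaction energies within 1.0 kcal/mol of each other are too close to call; otherwise the more negative one is named as the lower; for both members the reaction energy is taken between the separate, relaxed molecules of the two sides, right-hand side less left-hand side; the structures of reactants and products were optimised once, at B3LYP-D3(BJ)/def2-SVP, and both levels use them. For the reaction energy at M06-2X/def2-TZVP the calculation returns -30.9 kcal/mol for the trifluoromethyl member and -32.1 kcal/mol for the methyl member; the difference comes to 1.2 kcal/mol, and the lower value belongs to the methyl member. At ωB97M-V/def2-TZVP the reaction energy of the trifluoromethyl member is -29.4 kcal/mol and that of the methyl member -30.6 kcal/mol; the methyl member's reaction energy is the lower of the two, by 1.2 kcal/mol. The methyl member's reaction energy less the trifluoromethyl member's equals the energy of an exchange on paper, in which the methyl member's reaction runs forwards and the trifluoromethyl member's backwards. On going from M06-2X/def2-TZVP to ωB97M-V/def2-TZVP the reaction energy of the trifluoromethyl member shifts by +1.5 kcal/mol, the one of the methyl member by +1.5 kcal/mol; the difference is -1.2 kcal/mol both times: unchanged to the tenth. Within the class (824 counted pairs from 468 reactions), signs aside, the median is 1.9 kcal/mol for a reaction energy's shift and 0.3 kcal/mol for a difference's change, and 0.5 kcal/mol bounds the change in eight pairs out of ten; of 567 pairs with a lower member at M06-2X/def2-TZVP, that member is still the lower at ωB97M-V/def2-TZVP in 527, the other one in none, and the call is too close in 40; this pair is part of that count. Looking ahead to the next pair of this class, no correction is applied: the difference at M06-2X/def2-TZVP is taken over at ωB97M-V/def2-TZVP, and eight times out of ten that misses by 0.5 kcal/mol or less; of the 567 ranked pairs the ranking survives in 527; the 0.3 kcal/mol of a difference compares with 1.9 kcal/mol for a reaction energy on its own: at least double; the accuracy of either level is not what these counts test. In this pair the difference is the same to the tenth at both settings, within the rule's 0.5 kcal/mol; the methyl member stays the lower member, at M06-2X/def2-TZVP and at ωB97M-V/def2-TZVP.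

How often such an estimate holds was counted on some computed cases of the class; for further cases it may hold less often.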